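`COc1ccc(/[CH:7]=[S+:9]/[O-:2])cc1.FC(F)(F)[C:8]#[CH:3]`

Five atoms make up the ring in which the bonds change: C7, S9 and O2 from the sulfur-containing molecule, C8 and C3 from the fluorinated one. The sulfur-containing molecule is `COc1ccc(/C=[S+]/[O-])cc1`, with its labels `COc1ccc(/[CH:7]=[S+:9]/[O-:2])cc1`. Its reacting chain runs from C7 through S9 to O2. C7 carries one hydrogen and a para-methoxyphenyl ring, and it is joined by a double bond to S9. S9 bears a formal positive charge and O2 a formal negative charge. As drawn, the aryl ring stands trans to O2 across the double bond between C7 and S9. The fluorinated molecule is `C#CC(F)(F)F`, with its labels `FC(F)(F)[C:8]#[CH:3]`. It has a triple bond between C8 and C3. C8 carries a trifluoromethyl group and C3 carries a hydrogen.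

The whole change, as drawn, is `COc1ccc(/[CH:7]=[S+:9]/[O-:2])cc1.FC(F)(F)[C:8]#[CH:3]>>COc1ccc([C@H:7]2[S:9][O:2][CH:3]=[C:8]2C(F)(F)F)cc1`. Two bonds form. C7-C8 forms between the aryl-bearing carbon and the trifluoromethyl-bearing carbon, and O2-C3 forms between the oxygen and the hydrogen-bearing carbon of the triple bond. C7-S9 drops to a single bond, and C8-C3 goes from triple to double.

The product, `COc1ccc([C@H:7]2[S:9][O:2][CH:3]=[C:8]2C(F)(F)F)cc1`, is a five-membered ring of one sulfur, one oxygen and three carbons, and it carries no formal charges. Going round the ring, the atoms run C7, S9, O2, C3, C8 and back to C7. The para-methoxyphenyl ring and the hydrogen stay on C7, which is now a saturated ring carbon bonded to S9 and C8 and is drawn as a stereocentre of one configuration. The trifluoromethyl group stays on C8, next to C7 in the ring. The hydrogen on C3 also stays in place, and C3 now has O2 as its ring neighbour. The methoxy group keeps its place on the aryl ring, para to C7.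

49 reactions that we have computed ourselves make up a card of this reaction's class: each, as drawn, a 1,3-dipolar cycloaddition of a sulfine (a thiocarbonyl oxide) to an alkyne, each with a path that joins its two ends; all of them are computed here along the path that bonds the substituted carbon of the alkyne to the carbon end of the dipole, and vary in the group trans to the oxygen on the thiocarbonyl S-oxide's hydrogen-bearing carbon and in the group on the triple bond; this reaction, of which the same holds, is not among them. The level is ωB97M-V/def2-TZVP//B3LYP-D3(BJ)/def2-SVP in the gas phase, the energies are electronic, and a barrier counts from the separated molecules. On the card the middle eight tenths of the barriers run from 14.8 kcal/mol to 23.4 kcal/mol, around a median of 16.8 kcal/mol: that median is the estimate for this reaction. As an estimate for a member left out, the median of the others has a mean absolute error of 2.6 kcal/mol; for 53% of the members it lies within two kcal/mol. Computed for this reaction itself, the barrier is 14.0 kcal/mol. This barrier lies under the lower end of the span in which eight of ten of the card's barriers lie. The estimate missed by 2.8 kcal/mol, too high; that is about as large as the card's mean error of 2.6 kcal/mol. At the saddle point, for C7-C8 the card's middle eight tenths run from 2.29 Å to 2.43 Å; the median of all, 2.35 Å, is the estimate; the calculated length, 2.37 Å, lies 0.02 Å from it; for O2-C3 the card's middle eight tenths run from 1.92 Å to 2.09 Å; the median of all, 2.02 Å, is the estimate; the calculated length, 2.00 Å, lies 0.02 Å from it. Of the two forming bonds, estimate and calculation have the same one as the longer: C7-C8. Judged by how far the bond changes have come, the transition state is early.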